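Which bonds have to be made and broken can be read from the labels of `CC(=O)c1ccc(/[N:1]=[C:7](\C)[N:9]=[N+:2]=[N-:5])cc1>>CC(=O)c1ccc(-[n:1]2[c:7](C)[n:9][n:2][n:5]2)cc1`.

The step drawn here, read from left to right, is an azide-tetrazole ring closure.

Which bond is new? N1-N5 forms, and it is the one bond that the drawing adds. No bond breaks: every atom of the reacting chain keeps the neighbours it has on the left of the arrow.

What is the molecule on the left? It is an open chain of five atoms, running N1, C7, N9, N2, N5. N1 is double-bonded to C7, and C7 is singly bonded to N9. The atoms N9, N2 and N5 make up the azide group, with a formal positive charge on N2 and a formal negative charge on N5. N5 is the terminal atom of that group, bonded to N2 alone.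

What is the molecule on the right? It is a tetrazole, a five-membered ring of four nitrogens and one carbon, in the order N1, C7, N9, N2, N5. It carries no formal charges.

What happens to the drawn bonds between N1 and N9? N1-C7 drops to a single bond. C7-N9 rises to a double bond. Next along the chain, N9-N2 drops to a single bond.

What sits on the ring-forming atoms? N1 bears a phenyl ring, and the para position of that ring bears an acetyl group. C7 bears a methyl group. N9, N2 and N5 bear no substituent.

The level is B3LYP-D3(BJ)/def2-SVP throughout, and the kind of energy is electronic; every structure stays as optimised in the gas phase; a solvent model changes the energy alone; the zero of every barrier is the reactant at its lowest located minimum. This step's barrier stands at 14.6 kcal/mol in the gas phase and at 14.4 kcal/mol in a conductor-like polarizable continuum model of toluene: a change of -0.2 kcal/mol. Among the steps counted for the class, 414 in all, a median shift of -0.6 kcal/mol is found, and a span of -0.9 kcal/mol to -0.2 kcal/mol for eight of ten; this step is one of the counted; it lies at the upper edge of that span. If a further step of this class is in question, take 0.6 kcal/mol off the value in the gas phase, and the result estimates that step's barrier in the conductor-like model of toluene, plus or minus 0.4 kcal/mol (so far does the span reach from its median); the margin is on the shift alone, not on how true the continuum model is; with 0.4 kcal/mol of margin on 0.6 kcal/mol, eight cases of ten share the sign of the shift, while its size runs from -0.9 kcal/mol to -0.2 kcal/mol. Carried out on this step, the rule gives 14.6 kcal/mol less 0.6 kcal/mol, that is 14.0 kcal/mol; in the conductor-like model of toluene the calculation finds 14.4 kcal/mol, a distance of 0.4 kcal/mol, inside the margin; without the 0.6 kcal/mol of the rule the gap is 0.2 kcal/mol, the smaller of the two: here the 0.6 kcal/mol takes the estimate further off.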